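The hydrogen member is drawn as `[CH:9]#[N+:5][CH2-:1].N#CC[CH:6]=[CH2:2]>>N#CC[C@H:6]1[CH:9]=[N:5][CH2:1][CH2:2]1`, and the ethyl member as `CC[C:9]#[N+:5][CH2-:1].N#CC[CH:6]=[CH2:2]>>CC[C:9]1=[N:5][CH2:1][CH2:2][C@@H:6]1CC#N`.

Taken from left to right as drawn, each of the two reactions is a 1,3-dipolar cycloaddition of a nitrile ylide to an alkene.

Both reactions have the same alkene on the left-hand side: a double bond between C6 and C2, with C6 also bearing a methylene that carries a cyano group. In both nitrile ylides, a triple bond joins the carbon C9 to the positively charged N5, and N5 is bonded to C1, a methylene carbon with a negative formal charge. The right-hand side of each reaction is one neutral molecule with a five-membered ring. Its ring runs from C9 through N5, C1, C2 and C6 back to C9. The right-hand side has two bonds that the left-hand side lacks: C9-C6 and C1-C2. C6-C2 drops to a single bond, and the carbon-nitrogen triple bond of the ylide appears as a carbon-nitrogen double bond in the ring. No pair of atoms bonded on the left-hand side is parted on the right-hand side. The one group that is changed sits on C9: the hydrogen member has a hydrogen atom there, and the ethyl member has an ethyl group. On both sides the group stands directly on C9, an atom whose bonds change: on the left-hand side C9 is the triple-bonded ylide carbon, and on the right-hand side it is the doubly bonded ring carbon that carries the new bond to C6.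

A reaction energy is, for both members, the difference between the separate, relaxed molecules of the two sides, left-hand side subtracted from right-hand side; structures are not part of the comparison: reactants and products are those optimised at B3LYP-D3(BJ)/def2-SVP for both levels; the four reaction energies are electronic energies, computed for the gas phase; reaction energies are ranked with their signs, the more negative being the lower, and not ranked at 1.0 kcal/mol or less apart.

Taken at B3LYP-D3(BJ)/def2-SVP, the reaction energy is -70.5 kcal/mol in the hydrogen member's case and -72.5 kcal/mol in the ethyl member's, so that the ethyl member lies 2.0 kcal/mol lower.

For the reaction energy at B3LYP-D3(BJ)/def2-TZVP the calculation returns -66.2 kcal/mol for the hydrogen member and -67.3 kcal/mol for the ethyl member; the ethyl member's reaction energy is the lower of the two, by 1.1 kcal/mol.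

The difference, the ethyl member's reaction energy less the hydrogen member's, is itself a reaction energy: that of a formal exchange, the ethyl member's reaction run forwards and the hydrogen member's run backwards.

The step from B3LYP-D3(BJ)/def2-SVP to B3LYP-D3(BJ)/def2-TZVP changes the reaction energy of the hydrogen member by +4.3 kcal/mol and that of the ethyl member by +5.2 kcal/mol; that takes the difference from -2.0 kcal/mol to -1.1 kcal/mol: a change of 0.9 kcal/mol.

In this class, where 328 pairs of 315 reactions are counted, one reaction energy shifts by 5.0 kcal/mol and a pair's difference by 0.5 kcal/mol (median sizes); in eight pairs out of ten the difference changes by 1.1 kcal/mol at most; a lower member is named at B3LYP-D3(BJ)/def2-SVP in 225 pairs; at B3LYP-D3(BJ)/def2-TZVP that member stays lower in 195, gives way in none, and the call is too close in 30; this pair is one of the pairs counted for the class.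

Given a further pair from this class, the difference at B3LYP-D3(BJ)/def2-SVP serves as the estimate at B3LYP-D3(BJ)/def2-TZVP, to within 1.1 kcal/mol eight times out of ten; of the 225 ranked pairs the ranking survives in 195; a difference changes by 0.5 kcal/mol in the median, a reaction energy on its own shifts by 5.0 kcal/mol: at least twice as much; agreement between the two settings is counted; the accuracy of either level is a separate matter.

This pair's own difference changes by 0.9 kcal/mol between the two settings, within the rule's 1.1 kcal/mol; the ethyl member stays the lower member, at B3LYP-D3(BJ)/def2-SVP and at B3LYP-D3(BJ)/def2-TZVP.

How often such an estimate holds was counted on some computed cases of the class; for further cases it may hold less often.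

B3LYP-D3(BJ)/def2-TZVP puts the reaction energies too high: on the same geometries ωB97M-V/def2-TZVP gives -76.2 kcal/mol for the hydrogen member and -78.3 kcal/mol for the ethyl member.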